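`CO[C:5]1=[CH:3][C@@H:10]2[C:1](=O)[O:11][C@H:7]1[C:9](OC)=[C:4]2C>>CO[c:5]1[cH:3][cH:10][c:4](C)[c:9](OC)[cH:7]1.O=[C:1]=[O:11]`

`CO[C:5]1=[CH:3][C@@H:10]2[C:1](=O)[O:11][C@H:7]1[C:9](C(F)(F)F)=[C:4]2C>>CO[c:5]1[cH:3][cH:10][c:4](C)[c:9](C(F)(F)F)[cH:7]1.O=[C:1]=[O:11]`

The two reactions drawn here belong to one class: read from left to right, each is a retro-Diels-Alder loss of carbon dioxide from the bicyclic adduct of a 2-pyrone and an alkyne.

The one change between the two structures stands on C9: the methoxy member carries a methoxy group there, and the trifluoromethyl member carries a trifluoromethyl group. The rest of the drawing is common to both. Each reactant is a six-membered carbon ring spanned by a two-atom ester bridge. Going round the carbon ring from C10, the atoms run C3, C5, C7, C9, C4 and back to C10, with double bonds at C3-C5 and C4-C9. C5 bears a methoxy group and C4 a methyl group. The bridge ties C10 to C7 through C1, which holds the carbonyl oxygen, and the ring oxygen O11.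

Two bonds break, C10-C1 and C7-O11, and none forms. O11-C1 rises to a double bond. No bond to C9 is made or broken: the changed group sits on the atom next to C7, one of the two atoms that lose a bond to the bridge.

The products are carbon dioxide, built from C1, its carbonyl oxygen and O11, and a benzene ring made from the six ring carbons. From the methoxy member, that ring has methoxy groups on C5 and C9 and a methyl group on C4. From the trifluoromethyl member, it has a methoxy group on C5, a trifluoromethyl group on C9 and a methyl group on C4.

Gaps of 1.0 kcal/mol or less are left uncalled; one set of geometries, from B3LYP-D3(BJ)/def2-SVP, serves both kinds of energy, and the harmonic frequencies come from there too; the two barriers have the same kind of zero: the reactant at its lowest located minimum; all barriers here come from one level, B3LYP-D3(BJ)/def2-SVP, in the gas phase; to get the zero-point-corrected energy, the harmonic vibrations' zero-point energy is added to the electronic energy.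

In electronic energy one finds a barrier of 16.2 kcal/mol for the methoxy member and of 20.5 kcal/mol for the trifluoromethyl member; the methoxy member's is the lower by 4.3 kcal/mol.

The barriers in the zero-point-corrected energy are 14.4 kcal/mol for the methoxy member and 18.3 kcal/mol for the trifluoromethyl member; the gap is 3.9 kcal/mol, and the lower barrier is the methoxy member's.

The change from electronic energy to the zero-point-corrected energy moves the methoxy member's barrier by -1.8 kcal/mol and the trifluoromethyl member's by -2.2 kcal/mol: the gap (the trifluoromethyl member's barrier less the methoxy member's) goes from +4.3 kcal/mol to +3.9 kcal/mol and so moves by 0.4 kcal/mol.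

For the 329 pairs counted in this class, which 247 reactions make up, the sizes of the moves have these medians: 1.7 kcal/mol for a barrier, 0.1 kcal/mol for a gap; for eight of ten gaps the move is 0.2 kcal/mol or less; the order that is called in electronic energy, in 129 pairs, stands in the zero-point-corrected energy in 123, is turned round in none and is too close to call in 6; the class's count takes in this pair too.

Should a further pair of this class come up, what the gap is in electronic energy serves as the estimate in the zero-point-corrected energy, and eight of ten stay within 0.2 kcal/mol of that; against a gap's 0.1 kcal/mol, a barrier's own median move is 1.7 kcal/mol: twice as much or more; these numbers are on the change of the kind of energy alone, not on how true the harmonic treatment is.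

For this pair the gap's move is 0.4 kcal/mol: beyond the 0.2 kcal/mol that covers eight cases of ten; and the order stands: the lower barrier is the methoxy member's in electronic energy and in the zero-point-corrected energy.

How often such an estimate holds was counted on some computed cases of the class; for further cases it may hold less often.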